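A: Start with the reactant as drawn, `C/[C:2](=[CH:3]/O)[C:6](O)(O)[CH:1]=O`. C6 carries two hydroxyl groups and is bonded both to C2 and to the aldehyde carbon C1. C2 bears a methyl group and is double-bonded to C3, and C3 carries one hydroxyl group and one hydrogen.

B: And the product?

A: The product is `C[C:2]([CH:3](O)[CH:1]=O)=[C:6](O)O`. The aldehyde carbon C1 now sits on C3, which keeps its hydroxyl group. C6 keeps both of its hydroxyl groups and is double-bonded to C2.

B: So the formyl group moves from one end of a three-carbon unit to the other. Name the bonds.

A: C3-C1 forms. C6-C1 breaks. C6-C2 rises to a double bond, and C3-C2 drops to a single bond. C1, C6, C2 and C3 are the reacting atoms, and at the transition state they form a ring of four atoms.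

B: Then my questions are these. Where on the path does the transition state lie? How high is the barrier? And where do C3-C1 and C6-C1 stand at points along the way?

A: Two conventions are needed for that. On bonding, by bond order is meant the Wiberg bond order in the IAO basis. On energies, what follows is electronic energy at B3LYP-D3(BJ)/def2-SVP in the gas phase wherever nothing else is named, with each barrier counted from the minimum at the reactant end of the path.

B: Fine. Take a point in the opening part of the stretch and look at C1 between its two partners, C6 and C3.

A: In the calculation, at 26% of the stretch of the path in which the bonds change the electronic energy at B3LYP-D3(BJ)/def2-SVP in the gas phase is 39.0 kcal/mol above the minimum at the reactant end of the path, with C3-C1 at 2.10 Å (bond order 0.21), C6-C1 at 1.65 Å (0.77).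

B: Next I want the place of the saddle point itself.

A: The computed path has it that the transition state lies at 47% of the stretch of the path in which the bonds change.

B: How does that place rate when it is judged by the bonds?

A: Judged by how far the bond changes have come, the transition state is central.

B: And is there any pause on the way, or an intermediate?

A: The path runs in one stage.

B: Then show me the same two contacts of C1 at a point just past the saddle point.

A: There, at 51% of the stretch of the path in which the bonds change the electronic energy at B3LYP-D3(BJ)/def2-SVP in the gas phase is 54.3 kcal/mol above the minimum at the reactant end of the path, with C3-C1 at 1.83 Å (bond order 0.57), C6-C1 at 1.90 Å (0.41).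

B: Where does each of the two bonds pass the midpoint of its change?

A: For the new bond, C3-C1 reaches half of its change at 45% of the stretch of the path in which the bonds change. For the old one, C6-C1 reaches half of its change at 48% of that stretch.

B: That leaves the height of the barrier.

A: The optimised saddle point corresponds to a barrier in electronic energy above the minimum at the reactant end of the path at B3LYP-D3(BJ)/def2-SVP in the gas phase that comes to 54.9 kcal/mol.

B: What does a second functional, applied to the same geometries, say?

A: The single-point energies yield a barrier in electronic energy above the minimum at the reactant end of the path at ωB97M-V/def2-TZVP//B3LYP-D3(BJ)/def2-SVP in the gas phase that comes to 55.0 kcal/mol.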